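`C=C[C:6]#[N+:3][O-:8].O=C1CC[CH:4]=[C:9]1Br`

Which atoms of these two molecules become bonded to each other, and what stands on them? Start with the groups in the drawing: a vinyl group sits on C6, a bromine sits on C9, and C9 stands beside the ring's ketone carbon: `C=C[C:6]#[N+:3][O-:8].O=C1CC[CH:4]=[C:9]1Br>>C=C[C:6]1=[N:3][O:8][C@H:4]2CCC(=O)[C@@:9]12Br`. As drawn, from left to right, this step is a 1,3-dipolar cycloaddition of a nitrile oxide to an alkene. In the nitrile oxide `C=C[C:6]#[N+:3][O-:8]`, C6 is triple-bonded to N3, which carries a positive charge, and N3 is bonded to O8, which carries a negative one. The other molecule, `O=C1CC[CH:4]=[C:9]1Br`, is a ketone with a five-membered ring. C4 and C9 form its carbon-carbon double bond, and C4 carries one hydrogen and is bonded to a ring methylene group. Now the product side, `C=C[C:6]1=[N:3][O:8][C@H:4]2CCC(=O)[C@@:9]12Br`. Two bonds form: C6-C9 joins the nitrile carbon to the bromine-bearing carbon, and O8-C4 joins the oxygen to the hydrogen-bearing carbon. C9-C4 drops to a single bond. C6-N3, triple on the left, is a double bond on the right, and the formal charges on N3 and O8 are gone. A new five-membered ring closes through C6, N3, O8, C4 and C9, and it shares C9-C4 with the ketone ring. No atom leaves either partner. C9 has bonds to the bromine and to three carbons, and both C4 and C9 are drawn as stereocentres. By reaction energy is meant the difference between the separate, relaxed molecules of the two sides; one set of geometries, optimised at B3LYP-D3(BJ)/def2-SVP, serves both levels; all energies are electronic energies in the gas phase. This step's reaction energy is -30.9 kcal/mol at B3LYP/def2-SVP and -40.4 kcal/mol at B3LYP-D3(BJ)/def2-SVP; the shift is -9.5 kcal/mol. Within the class, over 1,539 counted steps, the median shift is -7.3 kcal/mol, with eight of ten between -8.8 kcal/mol and -5.9 kcal/mol; this step, one of those counted, lies under that span. On a further step of the class, the class's rule gives its reaction energy at B3LYP-D3(BJ)/def2-SVP as the one at B3LYP/def2-SVP less 7.3 kcal/mol, give or take 1.5 kcal/mol (how far the span above reaches from its median); the margin is on the shift between the two levels alone, not on how accurate either level is. Worked on this step, -30.9 kcal/mol less 7.3 kcal/mol makes -38.2 kcal/mol, against -40.4 kcal/mol at B3LYP-D3(BJ)/def2-SVP; 2.2 kcal/mol apart, outside the margin.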